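Look at the reacting atoms as drawn: `C[N+:5](=[CH2:7])[N-:6]C(=O)C(F)(F)F.C/[CH:9]=[CH:8]/CO>>C[N:5]1[CH2:7][C@@H:9](C)[C@H:8](CO)[N:6]1C(=O)C(F)(F)F`. On the left, N5 carries a formal plus charge, a methyl group and the methylene end C7. Its neighbour N6 carries a formal minus charge and the trifluoroacetyl group. On the alkene, C9 bears a methyl group and C8 bears a hydroxymethyl group. C7-C9 forms and N6-C8 forms, while C7-N5 and C9-C8 each drop to a single bond. The product contains a five-membered ring. The step drawn here, read from left to right, is a 1,3-dipolar cycloaddition of an azomethine imine to an alkene. The saddle point in question has the exo shape.

A chemist planning this step wants one figure for its barrier, but which figure? What kind of energy does it use, and where does the count begin?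

To fix a reference, here the level is ωB97M-V/def2-TZVP//B3LYP-D3(BJ)/def2-SVP in the gas phase, energies are told in electronic energy and a barrier is measured from the separated molecules, save where something else is named. For the bare saddle point, the calculation finds a barrier that comes to 12.8 kcal/mol above the separated molecules, in electronic energy at ωB97M-V/def2-TZVP//B3LYP-D3(BJ)/def2-SVP in the gas phase. With the vibrations brought in, the step shows a barrier that comes to 14.6 kcal/mol above the separated molecules, in electronic energy with zero-point energy at ωB97M-V/def2-TZVP//B3LYP-D3(BJ)/def2-SVP in the gas phase.

The enthalpy of activation is the heat needed at constant pressure to take the starting molecules up to the transition state. The same saddle point carries a barrier that comes to 13.8 kcal/mol above the separated molecules, in enthalpy at ωB97M-V/def2-TZVP//B3LYP-D3(BJ)/def2-SVP in the gas phase.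

Free energy comes next, and here the step shows a barrier that comes to 29.0 kcal/mol above the separated molecules, in free energy (harmonic, 1 atm) at ωB97M-V/def2-TZVP//B3LYP-D3(BJ)/def2-SVP in the gas phase. Changing the standard state gives a barrier that comes to 27.1 kcal/mol above the separated molecules, in free energy (harmonic, 1 M) at ωB97M-V/def2-TZVP//B3LYP-D3(BJ)/def2-SVP in the gas phase. The treatment of the low modes is a further choice, and it brings a barrier that comes to 29.2 kcal/mol above the separated molecules, in free energy (low modes after Grimme, 1 atm) at ωB97M-V/def2-TZVP//B3LYP-D3(BJ)/def2-SVP in the gas phase. With both choices made, the figure for the planner is a barrier that comes to 27.3 kcal/mol above the separated molecules, in free energy (low modes after Grimme, 1 M) at ωB97M-V/def2-TZVP//B3LYP-D3(BJ)/def2-SVP in the gas phase.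

How far apart do the bare energy and this free energy stand? The barrier, counted from the separated molecules, rises by 14.5 kcal/mol when free energy (low modes after Grimme, 1 M) takes the place of electronic energy at B3LYP-D3(BJ)/def2-SVP in the gas phase.

All of these figures start from the separated molecules. The two partners also form a complex, and the count can begin there instead. From that minimum, the calculation arrives at a barrier that comes to 19.4 kcal/mol above the complex of the two partners, in electronic energy at ωB97M-V/def2-TZVP//B3LYP-D3(BJ)/def2-SVP in the gas phase. The free-energy count from the same place comes out as a barrier that comes to 20.9 kcal/mol above the complex of the two partners, in free energy (low modes after Grimme, 1 M) at ωB97M-V/def2-TZVP//B3LYP-D3(BJ)/def2-SVP in the gas phase. How far apart do the two zeros lie? Counted from the complex of the two partners the barrier in electronic energy at B3LYP-D3(BJ)/def2-SVP in the gas phase is 12.2 kcal/mol higher than counted from the separated molecules. The depth of the complex is no sharp number here: in a double-zeta basis close partners borrow each other's basis functions, and that lowers both the complex and the transition state by a few kcal/mol against the separated molecules.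

Where does the step lead? The ring closure has a reaction energy of -36.8 kcal/mol between the minima at the two ends of the path, in electronic energy at ωB97M-V/def2-TZVP//B3LYP-D3(BJ)/def2-SVP in the gas phase. The path shows a reaction energy of -31.1 kcal/mol between the minima at the two ends of the path, in electronic energy at B3LYP-D3(BJ)/def2-SVP in the gas phase.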